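Which bonds change in `CC/[CH:4]=[C:6](\F)C(=[OH+])[CH:2]=[CH2:8]>>CC[C@H:4]1[CH2:8][CH+:2]C(O)=[C:6]1F`, and how high is the barrier of this step?

The step drawn here, read from left to right, is a Nazarov cyclisation.

The bond to be made is C8-C4, and it joins the two ends of a chain of five carbons: C4, C6, the oxygen-bearing carbon, C2 and C8. No bond breaks outright in this step. C8-C2 drops to a single bond, and C6-C4 drops to a single bond.

Now look at what sits on those atoms in the reactant, `[CH2:8]=[CH:2]C(=[OH+])/[C:6](F)=[CH:4]/CC`. It is a cation, and its formal positive charge is drawn on the oxygen, which carries a hydrogen and stands on a carbon-oxygen double bond. That oxygen-bearing carbon has no label of its own, and it holds the two alkene arms of the chain. One arm is a plain vinyl group: C2 carries one hydrogen, and C8 is a methylene end with two hydrogens. The other arm is substituted at both of its carbons. C6 carries the fluorine, and C4 carries one hydrogen and the ethyl group. The new bond therefore links an unsubstituted methylene end to the carbon with the ethyl group.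

The product, `CC[C@H:4]1[CH2:8][CH+:2]C(O)=[C:6]1F`, is new in its five-membered carbon ring, closed by C8-C4. C4 is now a drawn stereocentre, and the formal positive charge stands on C2. The oxygen is a hydroxyl group, and its carbon has a new double bond to C6, which still carries the fluorine.

Counted from the reactant at its lowest located minimum: electronic energies, gas phase, geometries from B3LYP-D3(BJ)/def2-SVP throughout.

-1.6 kcal/mol: by so much this step's barrier moves from B3LYP-D3(BJ)/def2-SVP, 22.2 kcal/mol, to ωB97M-V/def2-TZVP, 20.6 kcal/mol.

Eight of ten of the 130 steps of its class computed alike show a move between -3.5 kcal/mol and +0.6 kcal/mol, with a median of -1.2 kcal/mol: this step lies inside that span.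

A next step of this class computed alike: its barrier at B3LYP-D3(BJ)/def2-SVP plus the class's median, give or take 2.3 kcal/mol, is what to expect at ωB97M-V/def2-TZVP: it held in eight of ten or more of these steps.

On this step itself 22.2 kcal/mol with the median added gives 21.0 kcal/mol, 0.4 kcal/mol from the 20.6 kcal/mol at ωB97M-V/def2-TZVP: within that allowance; taken as it is, the barrier at B3LYP-D3(BJ)/def2-SVP misses that at ωB97M-V/def2-TZVP by 1.6 kcal/mol; this step is itself among the 130 steps counted.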